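In `[H]/[N:1]=[CH:2]\N.NN[CH2:8][OH:9]>>N[CH2:2][NH2:1].NN[CH:8]=[O:9]`, the bonds to make are C2-H8 and N1-H9, and the bonds to break are H8-C8 and H9-O9. A class here gathers steps in which the same bonds change; in this step a carbon-hydrogen bond forms, a hydrogen-nitrogen bond forms, a carbon-hydrogen bond breaks, a hydrogen-oxygen bond breaks, a carbon-oxygen single bond becomes a double bond and a carbon-nitrogen double bond becomes a single bond; its fellow members are steps that start from two molecules, from a public data set, recomputed here. For the class it counts which bonds change and which of them share an atom, nothing else in the molecules; no member has more than 8 non-hydrogen atoms.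

Formamidine, `[H]/[N:1]=[CH:2]\N`, has a carbon, C2, that carries a hydrogen, an amino group and a double bond to N1, and N1 carries one hydrogen of its own. Hydroxymethylhydrazine, `NN[CH2:8][OH:9]`, is a hydrazine with a hydroxymethyl group on one nitrogen. Its carbon, C8, bears two hydrogens, H8 among them, along with the hydrazine nitrogen and the hydroxyl oxygen O9, and O9 carries H9. H8 leaves C8 for C2, and H9 leaves O9 for N1. C2-N1 drops to a single bond. C8-O9 rises to a double bond. At the saddle point the reacting atoms form a ring of six atoms, running C2, N1, H9, O9, C8, H8. The new molecules are methanediamine, `N[CH2:2][NH2:1]`, in which C2 bears two hydrogens and two nitrogens and N1 is an amino nitrogen with two hydrogens, and formylhydrazine, `NN[CH:8]=[O:9]`, in which C8 bears one hydrogen and a carbonyl oxygen.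

Electronic energies in the gas phase, barriers from the separated molecules; both levels on geometries from B3LYP-D3(BJ)/def2-SVP. Between B3LYP-D3(BJ)/def2-SVP and ωB97M-V/def2-TZVP this step's barrier moves by +11.6 kcal/mol: from 20.5 kcal/mol to 32.1 kcal/mol. That move has a median of +10.7 kcal/mol in its class (31 steps computed alike) and runs from +9.0 kcal/mol to +11.2 kcal/mol in eight of ten: this step lies over the upper end of that span. What carries over to a next step computed alike is the barrier at B3LYP-D3(BJ)/def2-SVP plus the class's median, with an allowance of 1.7 kcal/mol, as an estimate of the barrier at ωB97M-V/def2-TZVP: eight of ten or more of the counted steps lay inside. Taken as it is, this step's barrier at B3LYP-D3(BJ)/def2-SVP misses the one at ωB97M-V/def2-TZVP by 11.6 kcal/mol; the sum with the median, 31.2 kcal/mol, is 0.9 kcal/mol off, within the allowance; the allowance is the greater distance from the median to an end of the span, so a step past the end nearer the median may still lie within it. The 31 steps counted include this step.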